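The two reactions share one partner, the aldehyde `[O:3]=[CH:5]Cc1cc(F)cc(F)c1`, with its carbonyl carbon C5 and its oxygen O3. One diene carries only hydrogens on its end carbons, as drawn in `[CH2:2]=[CH:7][CH:6]=[CH2:1].Fc1cc(F)cc(C[CH:5]=[O:3])c1>>Fc1cc(F)cc(C[C@H:5]2[CH2:2][CH:7]=[CH:6][CH2:1][O:3]2)c1`. The other, `FC(F)(F)/[CH:2]=[CH:7]/[CH:6]=[CH2:1]`, carries a trifluoromethyl group on C2, and nothing else differs.

In both reactions C2-C5 forms and C1-O3 forms, closing a six-membered ring. C5-O3 drops to a single bond, C2-C7 and C6-C1 drop to single bonds, and C7-C6 rises to a double bond. The varied group stands directly on an atom that gains a bond. What does this one group do to the barrier? And what does it do to each new bond at the transition state?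

The barrier comes up for answer now. The level is ωB97M-V/def2-TZVP//B3LYP-D3(BJ)/def2-SVP in the gas phase, the energies are given in electronic energy and a barrier is counted from the separated molecules, unless something else is named. Between the two dienes, from the hydrogen member to the trifluoromethyl member the barrier in electronic energy above the separated molecules at ωB97M-V/def2-TZVP//B3LYP-D3(BJ)/def2-SVP in the gas phase goes down by 1.4 kcal/mol, from 23.6 kcal/mol to 22.2 kcal/mol.

Now the transition states. In each member the reacting atoms form a ring of six atoms, with an endo shape. The trifluoromethyl group stands on C2. The bond to ask about now is C2-C5. How long is it in each member? C2-C5 at the transition state of the trifluoromethyl member, 2.08 Å, is longer than that bond at the transition state of the hydrogen member, 2.03 Å.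

The other new bond joins the unsubstituted end, C1, to O3. How long is that one? C1-O3 at the transition state of the trifluoromethyl member, 1.99 Å, is shorter than that bond at the transition state of the hydrogen member, 2.06 Å.

By bond order is meant the Wiberg bond order in the IAO basis, at B3LYP-D3(BJ)/def2-SVP. Where does each transition state stand on its path? The transition state is central in both members. And how far has each new bond come? The two members are about the same in the share of its change in bond order that C2-C5 has made and the share of its change in bond order that C1-O3 has made, all at the transition state.

Where does each step end? Each product holds the new ring, with its double bond between C7 and C6. The reaction energy in electronic energy between the separate, relaxed molecules of the two sides at ωB97M-V/def2-TZVP//B3LYP-D3(BJ)/def2-SVP in the gas phase for the trifluoromethyl member, -27.4 kcal/mol, is higher than that for the hydrogen member, -29.3 kcal/mol.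

A second level of theory gives its own pair of barriers: the barrier in electronic energy above the separated molecules at B3LYP-D3(BJ)/def2-SVP in the gas phase for the hydrogen member, 17.2 kcal/mol, is higher than that for the trifluoromethyl member, 14.8 kcal/mol.

Does the C1-O3 distance go along with the barrier in this pair?

In this pair the lower barrier in electronic energy above the separated molecules at ωB97M-V/def2-TZVP//B3LYP-D3(BJ)/def2-SVP in the gas phase goes with the shorter C1-O3 distance at the transition state.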